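I start by drawing. The first reaction is `C=N[C:8](=O)[CH2:7][CH2:9]N>>N[CH:9]=[CH2:7].C=N[CH:8]=O`, and the second reaction is `N[C@@H:6]([CH:4]=O)[C:1](=[O:10])[NH2:13]>>N[CH:6]=[C:1]=[O:10].O=[CH:4][NH2:13]`. I take them one at a time.

I turn to the first reaction. One molecule goes in, `C=N[C:8](=O)[CH2:7][CH2:9]N`. I read it from the left. A terminal methylene carbon is doubly bonded to a nitrogen. That nitrogen sits on the carbonyl carbon C8. C8 also holds the methylene carbon C7. C7 holds C9. C9 bears a primary amino group and two hydrogens, and one of them is H9. It is an open chain, with no ring anywhere.

Now the changes, bond by bond. C9-H9 breaks. C8-H9 forms. The hydrogen leaves the carbon next to the amino group and ends on the carbonyl carbon. C7-C8 breaks, and the chain comes apart there. C7-C9 rises to a double bond. I count: one bond forms, two bonds break. The reacting atoms are C8, C7, C9 and H9, and at the transition state they close a ring of four atoms.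

What comes out? `N[CH:9]=[CH2:7]` is an alkene with the amino group still on C9 and C7 as its free methylene end. `C=N[CH:8]=O` keeps the methylene-nitrogen double bond and the carbonyl oxygen, and C8 now carries the former H9 where C7 used to be. A formyl hydrogen is there at the end that was not there at the start. A carbon-carbon double bond is new too.

All barriers here stand at ωB97M-V/def2-TZVP on geometries from B3LYP-D3(BJ)/def2-SVP in the gas phase; each barrier is counted from the minimum at the reactant end of the path. Zero-point and thermal terms come from a frequency calculation at B3LYP-D3(BJ)/def2-SVP, at 298.15 K. For the first reaction, in kcal/mol: 64.5 in electronic energy, 61.4 with zero-point energy, 60.8 as an enthalpy, 62.8 as a free energy (harmonic, 1 atm), 62.2 as a free energy (low modes after Grimme, 1 M).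

On to the second reaction. Again one molecule goes in, `N[C@@H:6]([CH:4]=O)[C:1](=[O:10])[NH2:13]`. The centre is C6, a stereocentre with four different neighbours. It bears a hydrogen, a primary amino group, the formyl carbon C4 and the amide carbon C1. C4 has its own oxygen and its own hydrogen. C1 is doubly bonded to O10 and holds the amide nitrogen N13 with its two hydrogens. Three functional groups on one carbon, then: amine, aldehyde, primary amide.

The changes. N13-C4 forms. C1-N13 breaks. The amide nitrogen moves from one carbonyl carbon to the other and takes both its hydrogens along. C6-C4 breaks, and the formyl group leaves C6. C6-C1 rises to a double bond. One bond forms, two bonds break. N13, C4, C6 and C1 close the ring of four at the transition state. O10 is the fifth labelled atom and lies outside that ring, attached to C1.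

Out come `N[CH:6]=[C:1]=[O:10]` and `O=[CH:4][NH2:13]`. In the former, C6 keeps its amino group and its hydrogen, and C1 stands between two double bonds, one to C6 and one to O10: a ketene. The latter is formamide, with N13 on C4. The stereocentre is gone. Every hydrogen remains on the atom that held it at the start.

The second reaction's barrier in kcal/mol: electronic energy 59.9; with zero-point energy 58.8; enthalpy 58.3; free energy (harmonic, 1 atm) 60.0; free energy (low modes after Grimme, 1 M) 59.6. Moving the standard state from 1 atm to 1 M leaves both free-energy barriers as they are: in each reaction one species goes in and one saddle point comes out. The low modes' treatment after Grimme moves the first reaction's barrier by about -0.6 and the second's by about -0.5 kcal/mol in the last step, apart from the standard state.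

Now I put the two drawings next to each other. Alike: each starts from one open-chain molecule with a primary amino group and a carbonyl group. Each breaks a carbon-carbon bond next to a carbonyl carbon. Each makes a new carbon-carbon double bond. In each, four atoms close a ring at the transition state, and two fragments come out. Unlike: the wandering group. In the first reaction it is a single hydrogen atom that travels between carbons. In the second reaction it is a whole amino group that travels between carbonyl carbons. Other features differ too: an imine on one side, an aldehyde and a stereocentre on the other.

Sorted by what moves, in the first reaction a hydrogen is among the atoms whose bonds form or break, in the second reaction none is; both start from one molecule and end as more than one. In the computed path H9 goes from carbon C9 to carbon C8, and among the 830 reactions from one molecule, where a hydrogen goes from carbon to carbon, the zero-point step has a median of -3.7 and its first and last tenth at -5.2 and -2.7 kcal/mol: the first reaction's, -3.1 kcal/mol, lies between these two tenths. For the amide nitrogen's shift around its ring of four, among the 2,894 reactions from one molecule with no hydrogen among the atoms whose bonds form or break, whose changing bonds close a ring of four, the zero-point step has a median of -1.9 and its first and last tenth at -3.3 and -0.8 kcal/mol: the second reaction's, -1.1 kcal/mol, lies between these two tenths. Side by side, hydrogen shift and nitrogen shift: zero-point energy shifts the first reaction's barrier by -3.1 and the second reaction's by -1.1 kcal/mol; 2.0 kcal/mol lies between the two steps, and the lower one is the first reaction's. Counting bonds to hydrogen off the drawings gives me eight for the imine chain and six for the amino aldehyde; the first reaction has eight modes above 2,500 cm-1 in the reactant and seven at the saddle point; the second has six and six; in both the first count equals the number of bonds to hydrogen atoms. C9-H9 breaks on the way from chain to fragments, and of the two zero-point steps the modes above 2,500 cm-1 give -3.8 in the first reaction and -0.1 kcal/mol in the second, 3.7 kcal/mol apart, the lower in the first reaction; all other modes together give +0.7 in the first and -1.0 kcal/mol in the second. Hydrogen shift against nitrogen shift again: the zero-point step is the lower where a hydrogen is among the atoms whose bonds form or break, as in 78 of 100 pairs of this kind. The modes above 2,500 cm-1 are the stretches of the bonds to hydrogen; in the first reaction the hydrogen whose bond breaks has no such stretch at the saddle point, and that stretch's zero-point energy comes off the barrier. Back at the two fragmentations whole, in electronic energy the first reaction's barrier is the higher by 4.6 kcal/mol, in free energy (low modes after Grimme, 1 M) by 2.6 kcal/mol: the gap has shrunk by 2.0 kcal/mol.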